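Look at the two molecules as they are drawn before you think about any energy. The alkene partner is `[CH2:3]=[CH:5]c1ccoc1`: a vinyl group whose inner carbon, C5, is attached to a furan ring, while the outer carbon, C3, is a plain methylene end. The other partner is `C[C:6](=[O:2])[O:9][OH:4]`, a peracid. Its carbonyl carbon C6 carries a methyl group, the carbonyl oxygen O2 and the oxygen O9, and O9 is joined to the terminal oxygen O4, which holds H4.

What has to happen to reach `c1cc([C@H:5]2[CH2:3][O:4]2)co1` and `C[C:6](=[O:9])[OH:2]`? O4 is handed over to the alkene. The bonds C3-O4 and C5-O4 form, so a three-membered ring of two carbons and one oxygen closes, and C3-C5 drops to a single bond. On the peracid side O4-O9 breaks and O4-H4 breaks, and the hydrogen finds a new home as H4-O2 forms. You can also see the acid group swap its roles. O9-C6 rises to a double bond, and C6-O2 drops to a single bond.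

All of this is written as one step, with labels: `c1cc([CH:5]=[CH2:3])co1.C[C:6](=[O:2])[O:9][OH:4]>>c1cc([C@H:5]2[CH2:3][O:4]2)co1.C[C:6]([OH:2])=[O:9]`.

Now the questions you care about. How high is the barrier for this oxygen transfer? And how does the answer depend on the level named beside it? One convention comes in ahead of any energy: what follows is electronic energy at B3LYP-D3(BJ)/def2-SVP in the gas phase wherever nothing else is named, with each barrier counted from the separated molecules. The saddle point and the minima on both sides were optimised at that level, and every other level is a single point on those structures.

Start with the geometry's own level, where the calculation finds an 11.9 kcal/mol barrier in electronic energy above the separated molecules at B3LYP-D3(BJ)/def2-SVP in the gas phase. The step comes with a -44.3 kcal/mol reaction energy in electronic energy between the separate, relaxed molecules of the two sides at B3LYP-D3(BJ)/def2-SVP in the gas phase.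

Which level comes next? Keep the name of the functional and take another basis set of double-zeta size, and you get a 9.8 kcal/mol barrier in electronic energy above the separated molecules at B3LYP-D3(BJ)/6-31G(d)//B3LYP-D3(BJ)/def2-SVP in the gas phase. As for the shift, going from B3LYP-D3(BJ)/def2-SVP to B3LYP-D3(BJ)/6-31G(d)//B3LYP-D3(BJ)/def2-SVP, in electronic energy in the gas phase, lowers the barrier, counted from the separated molecules, by 2.1 kcal/mol.

And with the triple-zeta basis set? There the computed value is a 12.8 kcal/mol barrier in electronic energy above the separated molecules at B3LYP-D3(BJ)/def2-TZVP//B3LYP-D3(BJ)/def2-SVP in the gas phase. Here going from B3LYP-D3(BJ)/def2-SVP to B3LYP-D3(BJ)/def2-TZVP//B3LYP-D3(BJ)/def2-SVP, in electronic energy in the gas phase, moves the barrier, counted from the separated molecules, by 0.9 kcal/mol, which counts as about the same.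

What is left is the level with the other functional, which yields a 24.4 kcal/mol barrier in electronic energy above the separated molecules at ωB97M-V/def2-TZVP//B3LYP-D3(BJ)/def2-SVP in the gas phase. Its reaction energy reads as a -47.0 kcal/mol reaction energy in electronic energy between the separate, relaxed molecules of the two sides at ωB97M-V/def2-TZVP//B3LYP-D3(BJ)/def2-SVP in the gas phase. For the barrier, going from B3LYP-D3(BJ)/def2-SVP to ωB97M-V/def2-TZVP//B3LYP-D3(BJ)/def2-SVP, in electronic energy in the gas phase, raises the barrier, counted from the separated molecules, by 12.5 kcal/mol.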